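The bonds to be made and broken can be read straight from the drawing, `COC(OC)c1cc[c:4](-[c:2]2[n:6][o:5][c:8](=O)[o:7]2)cc1>>COC(OC)c1cc[c:4]([N:6]=[C:2]=[O:7])cc1.O=[C:8]=[O:5]`: C4-N6 forms, and C4-C2, N6-O5 and C8-O7 break. The step drawn here, read from left to right, is a loss of carbon dioxide from a dioxazolone to an isocyanate (the Lossen type).

The left side is a single molecule, `COC(OC)c1cc[c:4](-[c:2]2[n:6][o:5][c:8](=O)[o:7]2)cc1`: a benzene ring that carries a five-membered ring and, para to it, a dimethoxymethyl group. The five-membered ring holds two carbons, two oxygens and one nitrogen. Going round it from C2, the atoms are N6, O5, C8 and O7, and O7 is bonded back to C2. C8 also bears a carbonyl oxygen outside the ring. C4 is the benzene carbon that holds C2, and it has a hydrogen-bearing ring carbon on each side. C2 has no hydrogen; its three neighbours are C4, N6 and O7.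

The right side is two molecules. The first, `COC(OC)c1cc[c:4]([N:6]=[C:2]=[O:7])cc1`, is an aryl isocyanate: C4 now bears N6, and the chain runs from N6 through C2 to O7, with a double bond on each side of C2. C4 has thus exchanged a carbon partner for a nitrogen partner. C2-O7 rises to a double bond. The second molecule, `O=[C:8]=[O:5]`, is made up of C8, O5 and the carbonyl oxygen, and O5-C8 rises to a double bond.

The energies are electronic, in the gas phase; each reaction energy is taken between the separate, relaxed molecules of the two sides; both levels are run on one set of geometries, from B3LYP-D3(BJ)/def2-SVP. At B3LYP-D3(BJ)/def2-SVP this step's reaction energy is -40.8 kcal/mol; at ωB97M-V/def2-TZVP it is -37.8 kcal/mol; the shift is +3.0 kcal/mol. For this class (256 counted steps), the shift has its median at +3.1 kcal/mol; +2.8 kcal/mol to +3.5 kcal/mol holds eight of ten; this step is among those counted and lies inside that span. Given a further step of the class, its reaction energy at B3LYP-D3(BJ)/def2-SVP plus 3.1 kcal/mol stands for the one at ωB97M-V/def2-TZVP, usually to within 0.4 kcal/mol, that span's farthest reach from its median; it is the shift's spread that the margin measures: how near either level comes to the true value is another matter. Worked on this step, -40.8 kcal/mol plus 3.1 kcal/mol makes -37.7 kcal/mol, where ωB97M-V/def2-TZVP gives -37.8 kcal/mol; the difference, 0.1 kcal/mol, is inside the margin.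

How often such an estimate holds was counted on some computed cases of the class; for further cases it may hold less often.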